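I read the structures as drawn. One reactant is `C[N:1]=[CH2:6]`. Its N1 carries a methyl group and is double-bonded to C6, a methylene end. The other reactant is `C[CH2:3][CH2:5]N`. Its C3 carries a methyl group and H3. Its neighbour C5 carries the amino group and H5.

Now the products, `C/[CH:3]=[CH:5]\N` and `C[NH:1][CH3:6]`. I compare them with the reactants, atom by atom. C6-H3 forms. N1-H5 forms. H3-C3 breaks. H5-C5 breaks. C5-C3 rises to a double bond. C6-N1 drops to a single bond. I count the reacting atoms: N1, C6, H3, C3, C5, H5. That is a ring of six atoms at the saddle point. Two hydrogens change partners, one to carbon and one to nitrogen.

What would one expect from the drawings alone? The forecaster pictured both hydrogens changing hands in a single event. The forecaster reasoned that H3 would go to the imine carbon with hydride-like character. It reasoned that H5 would go to the basic imine nitrogen with proton-like character. The forecaster thought the lone pair of the amino group would stabilise C5 as H5 departs. It thought that the same lone pair would conjugate with the developing carbon-carbon double bond. The forecaster concluded that H5-C5 should be further along than C6-H3. The forecaster judged that breaking unactivated carbon-hydrogen bonds thermally should be costly, mistakenly counting H5-C5 among them although it is α to the amino nitrogen, and it thought the polar imine would help only modestly. The barrier was expected to be high.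

I commit to that picture and look at the geometry. How long are the four bonds to hydrogen at the saddle point? The calculation gives C6-H3 at 1.45 Å and N1-H5 at 1.22 Å and H3-C3 at 1.30 Å and H5-C5 at 1.46 Å at the transition state. On the forming bond to carbon: the forecast of 1.40 Å for C6-H3 came out 0.05 Å too short, which counts as a hit. On the breaking bond at the amino-bearing carbon: the forecast of 1.46 Å for H5-C5 came out exactly right, which counts as a hit.

Lengths of unlike bonds are awkward to set side by side. I want bond orders. A word on terms: by bond order is meant the Wiberg bond order in the IAO basis, by charge the IAO charge, at B3LYP-D3(BJ)/def2-SVP on the data set's geometries. For the two forming bonds the calculation finds that the bond order of C6-H3 at the transition state, 0.40, is smaller than that of N1-H5, 0.55. For the two breaking bonds it finds that the bond order of H3-C3 at the transition state, 0.54, is larger than that of H5-C5, 0.37.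

How far has each bond come? For the hydrogen bound for nitrogen: N1-H5 has made 60% of its change in bond order at the transition state, and H5-C5 has made 62% of its change in bond order. For the hydrogen bound for carbon: C6-H3 has made 42% of its change in bond order, and H3-C3 has made 43% of its change in bond order. On the two forming bonds: at the transition state, N1-H5 is further along than C6-H3. On the two breaking bonds: at the transition state, H3-C3 is less advanced than H5-C5. On H5-C5 against C6-H3: the blind forecast that H5-C5 would be further along than C6-H3 at the transition state has the numbers leaning in its favour: they put H5-C5 ahead, though not by enough on every measure for a firm call.

What of the two heavy-atom bonds in the ring? The calculation gives a C5-C3 bond order of 1.26 at the transition state and a C6-N1 bond order of 1.36.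

Which side does the saddle point look like? Over all four bonds, the four forming and breaking bonds have made 52% of their change in bond order on average. By the calculation, the transition state is central.

Do the two hydrogens carry different charges? The calculation puts a charge of 0.11 e on H3 at the transition state and a charge of 0.19 e on H5.

Now the energies. The convention comes before any number: the level is B3LYP-D3/TZVP in the gas phase and the energies are given in electronic energy, unless something else is named; a barrier is counted from the separate reactants, each as the data set optimised it on its own. The RGD1 data set reports no path followed from this saddle point at a DFT level; it assigned the saddle point to this reaction with a trained classifier; the energies, at B3LYP-D3/TZVP, are the set's own, and the bond orders and charges are ours, at B3LYP-D3(BJ)/def2-SVP on the set's geometries. How high is the climb? The calculation gives a barrier of 46.5 kcal/mol in electronic energy at B3LYP-D3/TZVP in the gas phase (above the separate reactants, each as the data set optimised it on its own). On the barrier: the blind forecast of 49.0 kcal/mol for the barrier in electronic energy at B3LYP-D3/TZVP in the gas phase (above the separate reactants, each as the data set optimised it on its own) came out 2.5 kcal/mol too high. How do the two sides compare? The calculation gives a reaction energy of -0.4 kcal/mol in electronic energy at B3LYP-D3/TZVP in the gas phase (between the molecules of the two sides, each as the data set optimised it on its own). For the way back it gives a 46.9 kcal/mol reverse barrier in electronic energy at B3LYP-D3/TZVP in the gas phase (above the separate products, each as the data set optimised it on its own).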